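`CS[C:9](=[S:7])[O:6][CH2:8][CH2:2]CC#N>>CS[C:9]([SH:7])=[O:6].N#CC[CH:2]=[CH2:8]`

`CS[C:9](=[S:7])[O:6][CH2:8][CH2:2]C1CC1>>CS[C:9]([SH:7])=[O:6].C1CC1[CH:2]=[CH2:8]`

Read from left to right, both reactions drawn here are of one class: each is a Chugaev elimination.

What stays the same in both reactions is the xanthate ester core. C9 carries a methylthio group, a double bond to S7 and a single bond to O6; O6 is joined to the methylene carbon C8, and C8 is bonded to C2, which bears H2. In both, H2-S7 forms, H2-C2 breaks and C8-O6 breaks. In the same step, C2-C8 rises to a double bond, O6-C9 rises to a double bond and C9-S7 drops to a single bond. The reacting atoms H2, S7, C9, O6, C8 and C2 form a ring of six atoms at the transition state. The one change is the group on C2: the cyanomethyl member has a methylene unit ending in a cyano group there, and the cyclopropyl member has a three-membered carbon ring. This group stands directly on a reacting atom, the carbon that gives up H2. Both reactions give the same carbonyl compound, in which C9 keeps the methylthio group and S7 bears the former H2. The alkene is allyl cyanide from the cyanomethyl member and vinylcyclopropane from the cyclopropyl member.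

Every barrier below is an electronic energy at B3LYP-D3(BJ)/def2-SVP; which barrier is the lower is said only for gaps over 1.0 kcal/mol; both members' barriers are counted from the reactant at its lowest located minimum; one set of geometries, from the gas phase, serves both media. The cyanomethyl member's barrier stands at 41.0 kcal/mol and the cyclopropyl member's at 39.7 kcal/mol in the gas phase; between the two lies a gap of 1.3 kcal/mol, the cyclopropyl member being the lower. In a conductor-like polarizable continuum model of toluene one finds a barrier of 40.4 kcal/mol for the cyanomethyl member and of 38.7 kcal/mol for the cyclopropyl member: the two lie 1.7 kcal/mol apart, and the cyclopropyl member has the lower barrier. From the gas phase to the conductor-like model of toluene the cyanomethyl member's barrier moves by -0.6 kcal/mol and the cyclopropyl member's by -1.0 kcal/mol: the gap (the cyclopropyl member's barrier less the cyanomethyl member's) goes from -1.3 kcal/mol to -1.7 kcal/mol and so moves by 0.4 kcal/mol. Taking the counted pairs of the class together, 75 pairs of 92 reactions, 0.8 kcal/mol is the median size of a barrier's move and 0.3 kcal/mol that of a gap's; eight of ten gaps move by 0.6 kcal/mol or less; where the gap is called in the gas phase, in 56 pairs, the order holds in the conductor-like model of toluene in 51, turns in none and is too close to call in 5; the count holds this pair too. Should a further pair of this class come up, the gap in the gas phase stands for the gap in the conductor-like model of toluene, give or take 0.6 kcal/mol in eight cases of ten; the barriers themselves move at least twice as far: 0.8 kcal/mol in the median against 0.3 kcal/mol; none of these numbers says how accurate the continuum model is. This pair's own move of the gap, 0.4 kcal/mol, lies within the 0.6 kcal/mol of eight in ten; the pair's order holds: the cyclopropyl member has the lower barrier in the gas phase and in the conductor-like model of toluene.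

How often such an estimate holds was counted on some computed cases of the class; for further cases it may hold less often.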